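A: Here is the step: `O=[C:8]([N:9]=[N+:7]=[N-:5])[CH2:3]CC(F)F>>[N:5]#[N:7].O=[C:8]=[N:9][CH2:3]CC(F)F`. Start with what sits around the reacting atoms. C8 is a carbonyl carbon: it has a double bond to its oxygen and two single bonds, one to C3 and one to N9.

B: And C3?

A: A methylene carbon. Beyond it the chain runs through a second methylene group to a carbon that bears two fluorine atoms, and neither of those two carbons carries a label.

B: The other side of C8?

A: An azide group. N9 is bonded to C8 and doubly bonded to N7, N7 bears the formal positive charge, and N5 at the end of the group bears the formal negative one.

B: Now the right-hand side. Where is C3 there?

A: On N9. The product `O=[C:8]=[N:9][CH2:3]CC(F)F` has C8 between its oxygen and N9, with a double bond to each, and N7 and N5 leave as dinitrogen, `N#N`.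

B: So C3 changes partner, from carbon to nitrogen, and takes its chain along?

A: Yes. Look at N9 as well: it gives up its bond to N7, takes on the bond to C3, and its bond to C8 rises to a double bond.

B: That is the bond count. How high is the pass between the azide and the isocyanate?

A: Energies are electronic, at B3LYP-D3(BJ)/def2-SVP; the barrier is counted from the minimum at the reactant end of the path; each number in a solvent rests on single points at the gas-phase geometries and is set against the gas phase; 0.5 kcal/mol or less counts as about the same. The calculation finds a barrier of 36.7 kcal/mol in the gas phase for this step.

B: For acetonitrile, the conductor-like model lowers the barrier by 1.0 kcal/mol; SMD lowers it by 0.5 kcal/mol: the second counts as about the same as in the gas phase.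

A: For toluene, the conductor-like model lowers the barrier by 0.5 kcal/mol; SMD lowers it by 0.1 kcal/mol: both count as about the same as in the gas phase.

B: Acetonitrile and toluene leave the barrier about where the other does, 0.5 kcal/mol apart, both in the conductor-like model.

A: Charges are IAO charges.

B: The labelled atoms as drawn are the methylene carbon C3, the carbonyl carbon C8 and the three azide nitrogens N9, N7 and N5: C3-N9 forms, C3-C8 and N9-N7 break, C8-N9 rises to a double bond and N7-N5 rises to a triple bond.

A: Signs aside, the labelled atoms bear 0.42 e less charge at the transition state than at the reactant end of the path. In every 100 steps computed alike whose labelled atoms bear over 0.10 e less charge, signs aside, at the transition state, acetonitrile in the conductor-like model lowers the barrier in 31, raises it in 33 and leaves it about the same in 36: this step belongs to the 31 with the lower barrier; in SMD acetonitrile leaves this step's barrier about the same. B3LYP-D3(BJ)/def2-SVP puts this step's gas-phase barrier too high: on the same geometries ωB97M-V/def2-TZVP gives 28.1 kcal/mol.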